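`C#[C:9][C:1](N)=O.C/[CH:6]=[CH:2]\N`

The bonds to be made, C2-C1 and C6-C9, and the bond to be broken, C1-C9, are read off the labelled reaction `C#[C:9][C:1](N)=O.C/[CH:6]=[CH:2]\N>>C#[C:9][CH:6](C)[CH:2](N)[C:1](N)=O`. The steps classed with this one are steps that start from two molecules, taken from a public data set and computed anew; they share one pattern of bonds with it: two carbon-carbon bonds form, a carbon-carbon bond breaks and a carbon-carbon double bond becomes a single bond. The class takes in which changing bonds share an atom and leaves out all else in a structure; in size the members go up to 10 non-hydrogen atoms. One molecule is a terminal alkyne: C9 is its inner alkyne carbon, triple-bonded to a carbon that bears one hydrogen and single-bonded to C1. C1 is the carbon of a primary amide group, with a carbonyl oxygen and an amino group on it. The other molecule is an open-chain alkene with the double bond C2-C6. C2 bears an amino group and one hydrogen, C6 a methyl group and one hydrogen, and the drawing places the amino and methyl groups on the same side of that double bond. C2-C6 drops to a single bond. At the saddle point C1, C2, C6 and C9 form a ring of four atoms. The product is open-chain: C2 now bears C1 beside its amino group and hydrogen, and C6 bears C9 beside its methyl group and hydrogen, so the amide group and the alkynyl group stand on adjacent carbons. In this class two molecules meet at the saddle point; level, geometries and harmonic frequencies: B3LYP-D3(BJ)/def2-SVP, gas phase; both barriers count from the separated molecules. At absolute zero the vibrations still hold energy, the zero-point energy; its change up to the saddle point corrects the electronic barrier. The electronic barrier of this step, 69.4 kcal/mol, becomes 69.9 kcal/mol with zero-point energy: the correction amounts to +0.5 kcal/mol. In the 186 steps counted for this class the median correction is +0.9 kcal/mol, four in five from +0.1 kcal/mol to +1.5 kcal/mol; this step's correction lies inside that range. On a further step of the class add 0.9 kcal/mol to the electronic barrier and keep a margin of 0.8 kcal/mol: that held in at least four of five counted steps. The rule's answer for this step is 70.3 kcal/mol, the calculated barrier 69.9 kcal/mol; they part by 0.4 kcal/mol: inside the margin.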